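Question: for the addition of `C[C:6]([NH2:8])=O` to `C=[C:4]=[O:1]`, how far does the barrier move when the level of theory is changed on fixed geometries?

Answer. Two bonds are made and one is broken. N8-C4 forms, C6-O1 forms, and C6-N8 breaks. In the labelled reaction `C=[C:4]=[O:1].C[C:6](=O)[NH2:8]>>C=[C:4]([O:1][C:6](C)=O)[NH2:8]` the amino group leaves the acyl carbon C6 and ends on the central carbon C4 of the cumulated partner, while the oxygen O1 takes its place on C6. C4-O1, drawn double in the reactant, drops to a single bond in `C=[C:4]([NH2:8])[O:1][C:6](C)=O`. The atoms N8, C4, O1 and C6 are all joined to one another in turn by these bonds, so at the saddle point the reacting atoms form a ring of four atoms.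

The saddle point and the minima on both sides of it were optimised at B3LYP-D3(BJ)/def2-SVP in the gas phase; every other level is a single point on those geometries. As a convention, unless something else is named, an energy here is an electronic energy at B3LYP-D3(BJ)/def2-SVP in the gas phase, and a barrier is counted from the separated molecules.

Two things are open. What does the dispersion term do to the barrier? What does the change to the other level with its own basis set do to it?

On the dispersion term, the calculation gives a plain answer: at B3LYP-D3(BJ)/def2-SVP, in electronic energy, the D3(BJ) dispersion term lowers the barrier, counted from the separated molecules, by 4.7 kcal/mol. For the change of level, the calculation finds that going from B3LYP-D3(BJ)/def2-SVP to M06-2X/def2-TZVP//B3LYP-D3(BJ)/def2-SVP, in electronic energy in the gas phase, raises the barrier, counted from the separated molecules, by 3.5 kcal/mol.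

How high, then, is the barrier at each of the three levels? The calculation gives the values side by side: on the geometries optimised at B3LYP-D3(BJ)/def2-SVP, the saddle point's and those of the minima on both sides, the barrier in electronic energy above the separated molecules in the gas phase comes to 25.7 kcal/mol at B3LYP-D3(BJ)/def2-SVP, 30.5 kcal/mol at B3LYP/def2-SVP and 29.3 kcal/mol at M06-2X/def2-TZVP.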